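`COC(=O)C[C:4]1=[CH:7][CH:3]=[CH:2][C@:8]1(C)[C:6](=O)OC`

The question is which bonds change in the step below, where its transition state lies and how high the climb is. The ring carbon C8 is saturated and bears a methyl group and an ester group, whose carbonyl carbon is C6. Its ring neighbours are C4, which carries the side chain ending in a second ester group, and C2, which carries a hydrogen. The step as drawn is `COC(=O)C[C:4]1=[CH:7][CH:3]=[CH:2][C@:8]1(C)[C:6](=O)OC>>COC(=O)C[C:4]1=[C:8](C)[C@@H:2]([C:6](=O)OC)[CH:3]=[CH:7]1`. As drawn, from left to right, this step is a [1,5]-sigmatropic shift of an acyl group around a cyclopentadiene ring.

On the right-hand side, C2 bears the hydrogen and the ester group, and C8 keeps the methyl group. C6-C2 forms and C6-C8 breaks. C8-C4 and C3-C7 each rise to a double bond, while C2-C3 and C7-C4 each drop to a single bond.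

The forecaster reasoned that the skeleton would be the same substituted cyclopentadiene on both sides, so that the step should be close to thermoneutral and the transition state should be central. Bond breaking and bond forming were expected to be coupled through one cyclic array, so neither bond should lead and the path should run over a single saddle in one stage. The forecaster reasoned that the carbonyl carbon C6 would take up electron density from the diene while bonded to both C8 and C2. The forecaster expected this participation to keep the barrier moderate.

Unless something else is named, an energy here is an electronic energy at B3LYP-D3(BJ)/def2-SVP in the gas phase, and a barrier is counted from the minimum at the reactant end of the path. By bond order is meant the Wiberg bond order in the IAO basis.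

Where does the transition state lie? The transition state comes at 44% of the stretch of the path in which the bonds change. The atoms to watch there are C6, C8 and C2: 44% into the stretch of the path in which the bonds change, the electronic energy at B3LYP-D3(BJ)/def2-SVP in the gas phase stands at 27.6 kcal/mol above the minimum at the reactant end of the path; C6-C2 is 1.86 Å long (bond order 0.46), C6-C8 is 1.86 Å long (0.44). The blind forecast that the transition state would be central holds: judged by how far the bond changes have come, the transition state is central.

The step has a barrier in electronic energy above the minimum at the reactant end of the path at B3LYP-D3(BJ)/def2-SVP in the gas phase that comes to 27.6 kcal/mol. Beside it stands a barrier in electronic energy above the minimum at the reactant end of the path at ωB97M-V/def2-TZVP//B3LYP-D3(BJ)/def2-SVP in the gas phase that comes to 29.7 kcal/mol. On the height of the climb, the blind forecast of 28.0 kcal/mol for the barrier in electronic energy above the minimum at the reactant end of the path at B3LYP-D3(BJ)/def2-SVP in the gas phase came out 0.4 kcal/mol too high, which counts as a hit.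

Next come C6-C2 and C6-C8 once more: 75% into the stretch of the path in which the bonds change, the electronic energy at B3LYP-D3(BJ)/def2-SVP in the gas phase stands at 12.6 kcal/mol above the minimum at the reactant end of the path; C6-C2 is 1.59 Å long (bond order 0.85), C6-C8 is 2.17 Å long (0.08). The point at 75% of that stretch is not the path's end: its energy stands 12.3 kcal/mol above the minimum at the product end of the path. The step has a 0.3 kcal/mol reaction energy in electronic energy between the minima at the two ends of the path at B3LYP-D3(BJ)/def2-SVP in the gas phase.

How do C6-C8 and C6-C2 compare in their timing along the stretch? C6-C8 reaches half of its change at 42% of the stretch of the path in which the bonds change, and C6-C2 reaches half of its change at 45% of that stretch. On the sequence, the blind forecast that the two bonds would change together along the path is left without a verdict here. The forecast that the path would run in one stage holds: along the path the bonds change in one stage.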